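`C[C:9](=O)[OH:8].[H]/N=[CH:5]/N`

Read off the drawing, C9 of acetic acid carries a methyl group, a doubly bonded oxygen and the hydroxyl oxygen O8, while C5 of formamidine carries the hydrogen H5, an amino group and a doubly bonded imine nitrogen. The reaction as drawn is `C[C:9](=O)[OH:8].[H]/N=[CH:5]/N>>[H]/N=[C:5](/N)[C:9](C)=O.[OH2:8]`. The steps of one class all share one pattern of changing bonds between the same elements; in this step a carbon-carbon bond forms, a hydrogen-oxygen bond forms, a carbon-hydrogen bond breaks and a carbon-oxygen bond breaks; the members are steps that start from two molecules, taken from a public data set and computed anew. For the class it counts which bonds change and which of them share an atom, nothing else in the molecules; no member has more than 10 non-hydrogen atoms. The acid gives up its whole hydroxyl group: C9-O8 breaks, and O8 leaves C9 with its own hydrogen. On the amidine side, C5-H5 breaks, and C5 gives up its hydrogen. Two new bonds take the place of these. C9-C5 forms, joining the acid carbon to the central carbon of the amidine, and O8-H5 forms, which puts H5 on the hydroxyl oxygen. At the saddle point C5, H5, O8 and C9 make up a ring of four atoms. The products are water, `O`, and `[H]/N=[C:5](/N)[C:9](C)=O`, an amidine whose C5 now bears an acetyl group where it had H5. Both barriers are electronic energies in the gas phase, counted from the separated molecules, on geometries from B3LYP-D3(BJ)/def2-SVP. This step's barrier is 73.9 kcal/mol at B3LYP/def2-SVP and 68.6 kcal/mol at B3LYP-D3(BJ)/def2-SVP: it moves by -5.3 kcal/mol. Of its class 72 steps are computed alike: for them that move has a median of -5.5 kcal/mol, and eight of ten lie between -7.0 kcal/mol and -4.1 kcal/mol: this step lies inside that span. What carries over to a next step computed alike is the barrier at B3LYP/def2-SVP plus the class's median, with an allowance of 1.5 kcal/mol, as an estimate of the barrier at B3LYP-D3(BJ)/def2-SVP: it held in eight of ten or more of these steps. For this step the sum of 73.9 kcal/mol and the median is 68.4 kcal/mol; the barrier at B3LYP-D3(BJ)/def2-SVP is 68.6 kcal/mol, 0.2 kcal/mol away, within the allowance; without the median the distance is 5.3 kcal/mol. This step belongs to the 72 steps counted.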